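Let us start with what is drawn on the board. In `FC(F)(F)[C:8]([CH:7]=[CH2:5])=[O:2]` the trifluoromethyl group sits on the carbonyl carbon C8, and C8 carries the vinyl unit made of C7 and C5. In `CCO[CH:9]=[CH2:1]` the ethoxy group sits on C9, and C1 is the unsubstituted methylene end. Two bonds form: C5-C9 forms and O2-C1 forms. Inside the ring, C7-C8 rises to a double bond. C5-C7 drops to a single bond, C8-O2 drops to a single bond, and C9-C1 drops to a single bond. What we get is `CCO[C@H]1CC=C(C(F)(F)F)OC1`. The reacting atoms make a ring of six atoms at the transition state, and the arrangement is exo.

Before any energy goes up, here is the view from the structures alone. The forecaster reasoned that the trifluoromethyl group pulls electron density out of the enone. It reasoned that the ethoxy oxygen pushes density into the vinyl ether. Such a polarised pairing should keep the climb small next to an unactivated cycloaddition. For the energy of reaction, the forecaster argued that the new carbon-oxygen single bond repays the lost carbonyl pi bond only in part. The product was still expected to lie clearly below the two starting molecules.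

Now we need a convention: barriers are counted from the separated molecules; unless something else is named they are given in electronic energy, in the gas phase, at ωB97M-V/def2-TZVP//B3LYP-D3(BJ)/def2-SVP. For this saddle point we write down a barrier of 28.4 kcal/mol in electronic energy above the separated molecules at ωB97M-V/def2-TZVP//B3LYP-D3(BJ)/def2-SVP in the gas phase. On that height, the blind forecast of 13.0 kcal/mol for the barrier in electronic energy above the separated molecules at ωB97M-V/def2-TZVP//B3LYP-D3(BJ)/def2-SVP in the gas phase was 15.4 kcal/mol too low. Across the whole step the computed result is a reaction energy in electronic energy between the separate, relaxed molecules of the two sides at ωB97M-V/def2-TZVP//B3LYP-D3(BJ)/def2-SVP in the gas phase that comes to -30.1 kcal/mol. The blind forecast of -24.0 kcal/mol for the reaction energy in electronic energy between the separate, relaxed molecules of the two sides at ωB97M-V/def2-TZVP//B3LYP-D3(BJ)/def2-SVP in the gas phase was 6.1 kcal/mol too high.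

From where do we count? The two partners also form a complex, and from it the same saddle point has a barrier of 31.3 kcal/mol in electronic energy above the complex of the two partners at ωB97M-V/def2-TZVP//B3LYP-D3(BJ)/def2-SVP in the gas phase.

Next we keep the geometries and change the level: the barrier in electronic energy above the separated molecules in the gas phase, always with the saddle point and the minima on both sides as optimised at B3LYP-D3(BJ)/def2-SVP, comes to 20.4 kcal/mol at B3LYP-D3(BJ)/def2-SVP, 27.1 kcal/mol at M06-2X/def2-TZVP, 22.1 kcal/mol at PBE0-D3(BJ)/def2-TZVP, 25.3 kcal/mol at ωB97X-D/def2-SVP and 28.4 kcal/mol at ωB97M-V/def2-TZVP. Against the geometry's own level, set against B3LYP-D3(BJ)/def2-SVP, PBE0-D3(BJ)/def2-TZVP//B3LYP-D3(BJ)/def2-SVP raises the barrier, counted from the separated molecules, by 1.7 kcal/mol, both in electronic energy in the gas phase. Likewise, set against B3LYP-D3(BJ)/def2-SVP, ωB97X-D/def2-SVP//B3LYP-D3(BJ)/def2-SVP raises the barrier, counted from the separated molecules, by 4.9 kcal/mol, both in electronic energy in the gas phase. And set against B3LYP-D3(BJ)/def2-SVP, M06-2X/def2-TZVP//B3LYP-D3(BJ)/def2-SVP raises the barrier, counted from the separated molecules, by 6.6 kcal/mol, both in electronic energy in the gas phase.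

The medium comes at the end. For the polar case, going from the gas phase to the SMD (solvation model based on density) continuum model of acetonitrile at B3LYP-D3(BJ)/def2-SVP, in electronic energy, moves the barrier, counted from the separated molecules, by 0.0 kcal/mol, which counts as about the same. For toluene, going from the gas phase to the SMD (solvation model based on density) continuum model of toluene at B3LYP-D3(BJ)/def2-SVP, in electronic energy, moves the barrier, counted from the separated molecules, by 0.2 kcal/mol, which counts as about the same.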